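`Fc1ccc([N:8]=[N+:3]=[N-:9])cc1.N#C[C:4](C#N)=[CH2:5]`

What does exchanging the group on N8 do to the ring-forming step between an azide and `C=C(C#N)C#N`?

The single change is that the 4-fluorophenyl group of `[N-:9]=[N+:3]=[N:8]c1ccc(F)cc1` stands where the ethyl group of `CC[N:8]=[N+:3]=[N-:9]` stands, and every other atom is the same. In one member N8 is bonded to a ring carbon, in the other to a methylene carbon. N8 is itself a reacting atom, so the change sits directly on an atom that gains a bond.

The 4-fluorophenyl member is drawn as `Fc1ccc([N:8]=[N+:3]=[N-:9])cc1.N#C[C:4](C#N)=[CH2:5]>>N#C[C:4]1(C#N)[N:9]=[N:3][N:8](c2ccc(F)cc2)[CH2:5]1` and the ethyl member as `CC[N:8]=[N+:3]=[N-:9].N#C[C:4](C#N)=[CH2:5]>>CC[N:8]1[N:3]=[N:9][C:4](C#N)(C#N)[CH2:5]1`. In each, N8-C5 forms at the methylene end of the alkene, and N9-C4 forms at the carbon bearing the two cyano groups. C5-C4 and N8-N3 each drop to a single bond. The products `N#C[C:4]1(C#N)[CH2:5][N:8](c2ccc(F)cc2)[N:3]=[N:9]1` and `CC[N:8]1[CH2:5][C:4](C#N)(C#N)[N:9]=[N:3]1` each hold a ring of five atoms: N8, N3, N9, C4 and C5.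

Three questions are open. How high is each barrier? How far has each new bond come at the transition state, and what charge sits on the reacting atoms? Where does each member end?

What follows is electronic energy at ωB97M-V/def2-TZVP on geometries from B3LYP-D3(BJ)/def2-SVP in the gas phase, with each barrier counted from the separated molecules, wherever nothing else is named. In the calculation, going from the ethyl member to the 4-fluorophenyl member raises the barrier in electronic energy above the separated molecules at ωB97M-V/def2-TZVP//B3LYP-D3(BJ)/def2-SVP in the gas phase by 3.2 kcal/mol, from 12.1 kcal/mol to 15.3 kcal/mol.

Now the two transition states. By bond order is meant the Wiberg bond order in the IAO basis, by charge the IAO charge, at B3LYP-D3(BJ)/def2-SVP. The bond to ask about next is N8-C5, on the atom carrying the exchanged group, and then N9-C4, at the other terminal nitrogen. Side by side, the two members are about the same in the share of its change in bond order that N8-C5 has made, the share of its change in bond order that N9-C4 has made, the charge on N9, the charge on C5 and the charge on C4, all at the transition state. That leaves N8, the atom bearing the group itself. The calculation places -0.15 e on N8 at the transition state of the ethyl member, beside -0.13 e on N8 at the transition state of the 4-fluorophenyl member.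

Where on the path do the two saddle points stand? Here the transition state is early in both members. Which new bond has come further in the ethyl member? Computed for that structure, at the transition state of the ethyl member, N9-C4 is less advanced than N8-C5.

Where does each step end? On the computed reaction energies, the reaction energy in electronic energy between the separate, relaxed molecules of the two sides at ωB97M-V/def2-TZVP//B3LYP-D3(BJ)/def2-SVP in the gas phase for the ethyl member, -22.7 kcal/mol, is lower than that for the 4-fluorophenyl member, -20.2 kcal/mol.

For a second look at the barriers, the barrier in electronic energy above the separated molecules at B3LYP-D3(BJ)/def2-SVP in the gas phase for the ethyl member, 7.4 kcal/mol, is lower than that for the 4-fluorophenyl member, 10.7 kcal/mol.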